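Student: If I take this one step to other levels of theory, how different is the barrier?

Tutor: Start with the drawing: `[H]/N=[C:2](N)\[C:5](C)=[N:9]\N(C)C>>[H]/N=[C:2](N)\[N+:9](N(C)C)=[C-:5]\C`. On the left, C2 carries an amino group and a doubly bonded nitrogen with its hydrogen, and it is joined to C5. C5 carries a methyl group and a double bond to N9, and N9 carries a dimethylamino group. Now compare the right side. The C2-N9 bond forms and the C2-C5 bond breaks. The drawn product has a positive formal charge on N9 and a negative one on C5, and C5 still has its methyl group and its double bond to N9.

The saddle point between these two structures and the minima on both sides were optimised at B3LYP-D3(BJ)/def2-SVP. Every other level here is a single point on those geometries. That leaves three questions. How high is the barrier at the geometry's own level? What do the other levels give for this same saddle point? And how far does each of them stand from the geometry's own number?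

Energies are given in electronic energy at B3LYP-D3(BJ)/def2-SVP in the gas phase, unless something else is named, and a barrier is counted from the minimum at the reactant end of the path. The step from the drawn reactant has a barrier of 85.1 kcal/mol in electronic energy above the minimum at the reactant end of the path at B3LYP-D3(BJ)/def2-SVP in the gas phase. The next single point on the same structures gives a barrier of 85.0 kcal/mol in electronic energy above the minimum at the reactant end of the path at B3LYP/def2-SVP//B3LYP-D3(BJ)/def2-SVP in the gas phase. The remaining single point comes out with a barrier of 84.8 kcal/mol in electronic energy above the minimum at the reactant end of the path at ωB97M-V/def2-TZVP//B3LYP-D3(BJ)/def2-SVP in the gas phase.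

Now the two ends of the path. The two minima are separated by a 45.8 kcal/mol reaction energy in electronic energy between the minima at the two ends of the path at B3LYP-D3(BJ)/def2-SVP in the gas phase. The next single point gives a 47.0 kcal/mol reaction energy in electronic energy between the minima at the two ends of the path at B3LYP/def2-SVP//B3LYP-D3(BJ)/def2-SVP in the gas phase. The remaining one gives a 45.0 kcal/mol reaction energy in electronic energy between the minima at the two ends of the path at ωB97M-V/def2-TZVP//B3LYP-D3(BJ)/def2-SVP in the gas phase.

Back to the saddle point, and to the distance between the levels. Going from B3LYP-D3(BJ)/def2-SVP to B3LYP/def2-SVP//B3LYP-D3(BJ)/def2-SVP, in electronic energy in the gas phase, moves the barrier, counted from the minimum at the reactant end of the path, by 0.2 kcal/mol, which counts as about the same. In the same way, going from B3LYP-D3(BJ)/def2-SVP to ωB97M-V/def2-TZVP//B3LYP-D3(BJ)/def2-SVP, in electronic energy in the gas phase, moves the barrier, counted from the minimum at the reactant end of the path, by 0.3 kcal/mol, which counts as about the same.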